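What do the drawn structures say before any energy is asked for? The reactant `N[c:9]1[c:8](O)[cH:1][cH:2][nH:7]1` is a five-membered ring. C9 bears an amino group and lies between N7 and C8. C8 bears a hydroxyl group. C1, its neighbour, bears H1, and C2 links C1 to N7, which carries a hydrogen of its own.

In the product `N[C+:9]1[C@H:8](O)[C-:1]=[CH:2][NH:7]1` the former H1 stands on C8. So C1-H1 breaks and C8-H1 forms, a shift of one hydrogen between neighbouring ring carbons. As drawn, C9 then has a positive formal charge and C1 a negative one, and C8 holds four single bonds.

The saddle point and the minima on both sides of it were optimised at B3LYP-D3(BJ)/def2-SVP in the gas phase. Every other level named below is a single point on those structures.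

How high is the barrier of this hydrogen shift? How does the number depend on the level that is asked? And what does the dispersion term do to it? A convention has to stand before any of this: unless something else is named, an energy here is an electronic energy at B3LYP-D3(BJ)/def2-SVP in the gas phase, and a barrier is counted from the minimum at the reactant end of the path.

For the barrier, keeping the structures of the saddle point and of the minima on both sides as B3LYP-D3(BJ)/def2-SVP gave them, the barrier in electronic energy above the minimum at the reactant end of the path in the gas phase is 79.3 kcal/mol at B3LYP-D3(BJ)/def2-SVP, 79.3 kcal/mol at B3LYP/def2-SVP, 78.5 kcal/mol at M06-2X/def2-TZVP and 77.6 kcal/mol at ωB97M-V/def2-TZVP.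

What separates the two ends of the path? At the level of the geometries the step has a 65.5 kcal/mol reaction energy in electronic energy between the minima at the two ends of the path at B3LYP-D3(BJ)/def2-SVP in the gas phase. With the dispersion term left out, the calculation finds a 65.7 kcal/mol reaction energy in electronic energy between the minima at the two ends of the path at B3LYP/def2-SVP//B3LYP-D3(BJ)/def2-SVP in the gas phase. Next comes a 64.4 kcal/mol reaction energy in electronic energy between the minima at the two ends of the path at M06-2X/def2-TZVP//B3LYP-D3(BJ)/def2-SVP in the gas phase. The remaining level yields a 62.2 kcal/mol reaction energy in electronic energy between the minima at the two ends of the path at ωB97M-V/def2-TZVP//B3LYP-D3(BJ)/def2-SVP in the gas phase.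

Now the shifts of the barrier against the geometries' own level, in the same order. As for dispersion, at B3LYP-D3(BJ)/def2-SVP, in electronic energy, the D3(BJ) dispersion term moves the barrier, counted from the minimum at the reactant end of the path, by 0.0 kcal/mol, which counts as about the same. Going from B3LYP-D3(BJ)/def2-SVP to M06-2X/def2-TZVP//B3LYP-D3(BJ)/def2-SVP, in electronic energy in the gas phase, moves the barrier, counted from the minimum at the reactant end of the path, by 0.9 kcal/mol, which counts as about the same. Going from B3LYP-D3(BJ)/def2-SVP to ωB97M-V/def2-TZVP//B3LYP-D3(BJ)/def2-SVP, in electronic energy in the gas phase, lowers the barrier, counted from the minimum at the reactant end of the path, by 1.7 kcal/mol.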